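Start with what is drawn. You have the nitrile oxide `CC[C:8]#[N+:3][O-:2]`, and it meets one of two alkynes: `COB(OC)[C:5]#[CH:7]` or `COC[C:5]#[CH:7]`. The whole change for the first pair reads `CC[C:8]#[N+:3][O-:2].COB(OC)[C:5]#[CH:7]>>CC[c:8]1[n:3][o:2][c:5](B(OC)OC)[cH:7]1`. Which groups sit on the reacting atoms? C8 carries an ethyl group, O2 carries nothing, and C7 carries only its hydrogen. C5 carries the group that varies: dimethoxyboryl in one member, methoxymethyl in the other. C8-C7 forms and O2-C5 forms, so a five-membered ring closes. The change therefore sits right on an atom that gains a bond.

What should such a swap do? The forecaster reasoned that the methoxymethyl group cannot conjugate with the triple bond, and that this alkyne would behave like a plain alkyl one. The forecaster expected the empty p orbital on boron to conjugate with the triple bond and to lower the alkyne's empty π orbital. It argued that this would improve the orbital match between C8 and C7. It also thought that a weak contact between O2 and boron might help organize the transition state. The forecaster judged that lone-pair donation from the two methoxy groups would temper this effect without removing it. The forecaster concluded that the boryl alkyne would have the lower barrier, and it guessed how wide the gap would be.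

Unless something else is named, an energy here is an electronic energy at ωB97M-V/def2-TZVP on geometries from B3LYP-D3(BJ)/def2-SVP in the gas phase and a barrier is counted from the separated molecules. The blind forecast that the dimethoxyboryl member would have the lower barrier holds: the barrier in electronic energy above the separated molecules at ωB97M-V/def2-TZVP//B3LYP-D3(BJ)/def2-SVP in the gas phase for the dimethoxyboryl member, 11.2 kcal/mol, is lower than that for the methoxymethyl member, 12.9 kcal/mol. As for the size of that gap, the blind forecast of 3.0 kcal/mol for the gap by which the dimethoxyboryl member would lie below the other, both barriers taken in electronic energy above the separated molecules at ωB97M-V/def2-TZVP//B3LYP-D3(BJ)/def2-SVP in the gas phase, came out 1.3 kcal/mol too large, which counts as a hit. The barrier in electronic energy above the separated molecules at ωB97M-V/def2-TZVP//B3LYP-D3(BJ)/def2-SVP in the gas phase of the methoxymethyl member lies 1.7 kcal/mol above that of the dimethoxyboryl member.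

Now open up the two transition states. What do you look at? The group sits on C5. The bond to ask about is O2-C5, and then C8-C7 at the other end of the alkyne. By bond order is meant the Wiberg bond order in the IAO basis, at B3LYP-D3(BJ)/def2-SVP. For these two bonds and for their mean, the two members are about the same in the mean share of their change in bond order that the two forming bonds have made, the share of its change in bond order that C8-C7 has made and the share of its change in bond order that O2-C5 has made, all at the transition state. Where on the path do you find the saddle points? The transition state is early in both members. And how evenly do the two forming bonds share the work? The synchronicity at the transition state of the dimethoxyboryl member, 0.72, is smaller than that at the transition state of the methoxymethyl member, 0.83.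

Where does the step end? It ends in the rings `CCc1cc(B(OC)OC)on1` and `CCc1cc(COC)on1`. For these two rings, the reaction energy in electronic energy between the separate, relaxed molecules of the two sides at ωB97M-V/def2-TZVP//B3LYP-D3(BJ)/def2-SVP in the gas phase for the methoxymethyl member, -85.4 kcal/mol, is lower than that for the dimethoxyboryl member, -79.9 kcal/mol.

One last look, at the level of the geometries themselves: the barrier in electronic energy above the separated molecules at B3LYP-D3(BJ)/def2-SVP in the gas phase for the methoxymethyl member, 8.7 kcal/mol, is higher than that for the dimethoxyboryl member, 5.9 kcal/mol.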